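`CC(C)[N:6]=[N+:1]=[N-:8].C[C:7]1=[CH:2]C1>>CC(C)[N:6]1[N:1]=[N:8][C@@:7]2(C)C[C@@H:2]12`

`Clc1ccccc1[N:6]=[N+:1]=[N-:8].C[C:7]1=[CH:2]C1>>C[C@@:7]12C[C@@H:2]1[N:6](c1ccccc1Cl)[N:1]=[N:8]2`

Taken from left to right as drawn, the one reaction is a 1,3-dipolar cycloaddition of an azide to an alkene and so is the other.

The single change between the two structures is the group on N6: isopropyl in the isopropyl member, 2-chlorophenyl in the 2-chlorophenyl member. On the left-hand side of each reaction stand two molecules. One is the azide, a chain of three nitrogens, N6, N1 and N8, with a formal positive charge on N1 and a formal negative charge on N8. The other, the same in both members, is a three-membered carbon ring with a double bond between C2 and C7; C7 bears a methyl group, C2 a hydrogen, and the third ring atom is a methylene carbon. On the right-hand side stands one molecule with no formal charges. It has two bonds that the left-hand side lacks: N6-C2 forms and N8-C7 forms. These close a five-membered ring of N6, N1, N8, C7 and C2, which shares C2 and C7 with the three-membered ring. No bond is gone; N6-N1 drops to a single bond and C2-C7 drops to a single bond. On both sides the changed group is bonded directly to N6, an atom whose bonds change. In the 2-chlorophenyl member the chlorine stands on the ring carbon next to the one bonded to N6, two carbons away from that nitrogen.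

The reaction energies compared come from the single level B3LYP-D3(BJ)/def2-SVP, for the gas phase; right-hand side less left-hand side, taken between the separate, relaxed molecules of the two sides: that is either member's reaction energy; the structures of reactants and products were optimised once, at B3LYP-D3(BJ)/def2-SVP, and their harmonic frequencies come from that level too; which member has the lower, that is the more negative, reaction energy is said only for differences above 1.0 kcal/mol; a molecule's zero-point-corrected energy takes in, beside the electronic energy, the energy that its harmonic vibrations keep at absolute zero. In electronic energy the isopropyl member shows a reaction energy of -51.7 kcal/mol, the 2-chlorophenyl member one of -52.9 kcal/mol; the difference comes to 1.2 kcal/mol, and the lower value belongs to the 2-chlorophenyl member. The isopropyl member has a reaction energy of -47.3 kcal/mol in the zero-point-corrected energy, the 2-chlorophenyl member one of -48.5 kcal/mol; the 2-chlorophenyl member's reaction energy is the lower of the two, by 1.2 kcal/mol. Run the 2-chlorophenyl member's reaction forwards and the isopropyl member's backwards, on paper: the energy of that exchange is the 2-chlorophenyl member's reaction energy less the isopropyl member's. Between electronic energy and the zero-point-corrected energy the shifts in reaction energy are +4.4 kcal/mol for the isopropyl member, +4.4 kcal/mol for the 2-chlorophenyl member: the difference stays at -1.2 kcal/mol, the same to the tenth. From 505 reactions of this class 490 pairs were formed and counted: by size, reaction energies shift by 4.1 kcal/mol in the median and differences change by 0.2 kcal/mol; eight in ten differences change by no more than 0.4 kcal/mol; for the 350 pairs that can be ranked in electronic energy, the ranking in the zero-point-corrected energy is the same in 336, reversed in none and too close to call in 14; this pair was itself counted. Given a further pair from this class, take the difference in the zero-point-corrected energy to be its value in electronic energy: within 0.4 kcal/mol of that value eight times out of ten; in 336 of the 350 ranked pairs the lower member stays the same; the 0.2 kcal/mol of a difference compares with 4.1 kcal/mol for a reaction energy on its own: at least double; the counts compare one setting with the other and give no verdict on the harmonic treatment. In this pair the difference is the same to the tenth at both settings, within the rule's 0.4 kcal/mol; the 2-chlorophenyl member stays the lower member, in electronic energy and in the zero-point-corrected energy.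

How often such an estimate holds was counted on some computed cases of the class; for further cases it may hold less often.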